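Look at what sits on the reacting atoms in `C=[C:2]([CH:9]=[CH2:7])[CH2:5][NH:3]C>>C[N:3]=[CH2:5].C=[C:2]=[CH:9][CH3:7]`: N3 carries a methyl group and H3, C5 is a methylene, and C2 bears a terminal methylene and the vinyl group of C9 and C7. In this step a carbon-hydrogen bond forms, a carbon-carbon bond breaks, a hydrogen-nitrogen bond breaks, a carbon-carbon single bond becomes a double bond, a carbon-nitrogen single bond becomes a double bond and a carbon-carbon double bond becomes a single bond; the steps of its class, steps that start from one molecule, taken from two public data sets and computed anew, all share this pattern of bonds between the same elements. Of a structure only the changing bonds, and which of them have an atom in common, decide on membership; 10 non-hydrogen atoms is the largest member's size. What is the reactant, then? You have a secondary amine whose nitrogen N3 is tied through C5 to a diene, and C7 is the diene's terminal carbon on the vinyl side. Which bonds change? C7-H3 forms and N3-H3 breaks, and you can see the hydrogen on nitrogen end up on that terminal carbon. C5-C2 breaks as well, and this cuts the molecule in two. C5-N3 rises to a double bond, C9-C2 rises to a double bond, and C7-C9 drops to a single bond. How large is the ring of reacting atoms? At the saddle point H3, N3, C5, C2, C9 and C7 form a ring of six atoms. What comes out? You get two molecules: an imine, in which N3 bears its methyl group and a double bond to the methylene C5, and an allene, in which C2 bears two double bonds and C7 is now a methyl group. The geometries come from B3LYP-D3(BJ)/def2-SVP; the barriers, electronic energies in the gas phase, count from the minimum at the reactant end of the path. This step's barrier reads 58.0 kcal/mol at B3LYP/def2-SVP and 57.4 kcal/mol at B3LYP-D3(BJ)/def2-SVP, a move by -0.6 kcal/mol. Of its class 62 steps are computed alike: for them that move has a median of -0.8 kcal/mol, and eight of ten lie between -1.5 kcal/mol and -0.2 kcal/mol: this step lies inside that span. What carries over to a next step computed alike is the barrier at B3LYP/def2-SVP plus the class's median, with an allowance of 0.7 kcal/mol, as an estimate of the barrier at B3LYP-D3(BJ)/def2-SVP: it held in eight of ten or more of these steps. This step's own barriers, 58.0 kcal/mol at B3LYP/def2-SVP and 57.4 kcal/mol at B3LYP-D3(BJ)/def2-SVP, differ by 0.6 kcal/mol; once the median is added the distance is 0.2 kcal/mol (the sum: 57.2 kcal/mol): within the allowance. This step is itself among the 62 steps counted.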